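Bonds to make and break, read off `C[SiH:7](C)[O:5]/[CH:8]=[CH:1]\[C:9](c1ccc(Br)cc1)=[O:6]>>C[SiH:7](C)[O:6]/[C:9](c1ccc(Br)cc1)=[CH:1]\[CH:8]=[O:5]`: O6-Si7 and O5-Si7. As drawn, from left to right, this step is a 1,5-shift of a silyl group between the two oxygens of a silyl enol ether of a 1,3-dicarbonyl compound.

Reactant first. It's an open chain carrying one silyl group. Si7 has two methyl groups and one hydrogen, and its fourth bond goes to O5. O5 is bonded to C8, a vinyl carbon with one hydrogen. C8 is double-bonded to C1, which also has one hydrogen. C1 is bonded to C9, the carbonyl carbon of a ketone. C9 has O6 as its carbonyl oxygen, and its remaining substituent is a phenyl ring with bromine para to C9. As drawn, O5 and C9 stand cis across the C1-C8 double bond. The two oxygens are linked through the three-carbon chain C8, C1, C9, and O6 has no silicon on it.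

The two ends of that chain differ: C8 carries a hydrogen, C9 the aryl ring. The product is therefore an isomer of the reactant, a different compound.

Six bonds change. O6-Si7 forms. O5-Si7 breaks. Four bonds of the chain change order: C8-O5 rises to a double bond, C9-C1 rises to a double bond, O6-C9 drops to a single bond, and C1-C8 drops to a single bond. Neither the methyl groups on Si7, nor the hydrogen on Si7, nor the aryl ring has a bond on this list.

New in the product: Si7 is bonded to O6, giving a silyl enol ether at the ketone end. C8 is now an aldehyde carbon with O5 as its carbonyl oxygen. C9 is now a vinyl carbon bearing O6 and the aryl ring, and O6 and C8 stand cis across its double bond to C1.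

Both barriers count from the reactant at its lowest located minimum, at B3LYP-D3(BJ)/def2-SVP, with geometries and harmonic frequencies of that level, as an ideal gas at 298.15 K and 1 atm; in this class one molecule passes through the saddle point. Added here are the changes in zero-point energy and thermal enthalpy and the entropy term, which is minus the temperature times the change in entropy. A correction of +3.5 kcal/mol leads from 8.0 kcal/mol in electronic energy to 11.5 kcal/mol in free energy. One molecule keeps its translation and nearly all its rotation: the entropy term alone comes to +4.4 kcal/mol. 106 reactions counted for the class: a median correction of +1.2 kcal/mol, four in five between +0.4 kcal/mol and +2.2 kcal/mol; here it lies over that range. A margin of 1.0 kcal/mol around the electronic barrier plus 1.2 kcal/mol took in at least four in five of these reactions: keep it for a further reaction. Here: 9.2 kcal/mol by the sum, 11.5 kcal/mol by the calculation: 2.3 kcal/mol apart, outside the margin.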